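How high is the barrier for this step in your coupling? Here is the drawing: `[Pd+:4]([c:3]1c(c(C(=O)Nc2scc(n2)-c2ccccc2)ccc1)[OH:2])(<-[P:1](C(C)C)(C(C)C)C(C)C)<-[OH:6][B-:7](O)([c:8]1cccs1)[OH:5]>>[Pd:4]([c:3]1cccc(c1[OH:2])C(Nc1scc(n1)-c1ccccc1)=O)(<-[P:1](C(C)C)(C(C)C)C(C)C)(<-[OH:6][B:7]([OH:5])O)[c:8]1sccc1`

As drawn, the step is a transmetalation from boron to palladium. At the start, palladium is drawn as a cation and holds an aryl ring through C3, with hydroxyl O2 on the neighbouring ring carbon and, one carbon further on, an amide leading to a thiazole that bears a phenyl ring. The phosphine is triisopropylphosphine, bound through P1. Palladium also holds O6 of a boronate, in which anionic B7 carries a thienyl ring, O6 and another oxygen, the latter two being hydroxyl groups, plus a third hydroxyl that holds H5. At the start C8 is bound to B7 and already reaches the fourth site on Pd4. Both geometries and energies were taken from OrbMol v2, a neural network potential.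

The forecaster, seeing only the drawing, judged that much of the organisation cost had been paid, with the ring of Pd4, O6, B7 and C8 already closed and C8 needing only to slide from boron onto palladium. The electron-rich thienyl group, the negative charge on boron and the electrophilic metal all argued for an easy transfer. Against that the forecaster weighed the strain in the ring, the arrival of C8 opposite a strongly donating phosphine beside the bulky isopropyl groups, and the weak hold on O6 of the aryl at C3 opposite it, and settled on a modest barrier. The end was taken to be much more stable, as the charge separation vanished in the gas phase and a neutral metal with a true palladium-carbon sigma bond met a neutral, planar boric acid, perhaps with some hydrogen bonding. The weak O6 contact and the crowding of two neighbouring carbon groups were set against part of that gain. A strongly downhill step pointed to an early to middling saddle point, with Pd4-C8 already well shortened and C8-B7 well stretched.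

The potential mimics ωB97M-V/def2-TZVPD. The bond Pd4-C8 is completed, and C8-B7 is lost. Energies are gas-phase electronic energy, measured from the starting minimum, save where noted. The computation shows a 9.3 kcal/mol barrier in electronic energy. The barrier comes from one starting conformer. For the barrier in electronic energy the guess came to 9.0 kcal/mol, 0.3 kcal/mol too low. The same saddle point carries 9.2 kcal/mol as the free energy of activation at 298 K (Grimme's treatment of low modes). Counted from the start, the final form is 4.1 kcal/mol lower in electronic energy. On the end minus the start in electronic energy the forecaster said -18.0 kcal/mol, which is 13.9 kcal/mol too low. In free energy at 298 K, end minus start is -5.5 kcal/mol. The profile also holds a barrier of 13.4 kcal/mol in electronic energy for the way back.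

Now the geometry. At the transition state C8 stands opposite P1, and O6 opposite C3. Pd4-C8 reads 2.14 Å in the transition structure, against 2.33 Å at the start and 2.03 Å at the end. The guess of 2.20 Å for the forming bond at the transition state ended up 0.06 Å too long. C8-B7 is 1.65 Å at the start and 1.95 Å at the transition state. On the breaking bond at the saddle point the forecaster named 1.90 Å, which is 0.05 Å too short. B7-O6 goes from 1.55 Å at the start to 1.49 Å at the saddle and to 1.41 Å at the end. Pd4-P1 reads 2.30 Å at the transition state, against 2.26 Å at the start and 2.37 Å at the end. Pd4-C3 passes from 1.98 Å at the start to 1.98 Å at the saddle point and to 1.97 Å at the end. The angle C3-Pd4-O6 is 170° at the start, 166° at the transition state and 163° at the end. Look also at the two far ends of the complex, H5 on a boron hydroxyl and O2 on the aryl ring. At the transition state the distance H5···O2 comes to 2.3 Å; it is 6.2 Å at the start and 2.2 Å at the end. No further arrangement of the groups round palladium was computed.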